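Question: how high is the barrier for the ring closure between `C[C:5]#[N+:1][O-:6]` and `CC(=O)O[C:9]1=[CH:2]CCC1`, how long are the two new bonds at the saddle point, and where on the path does that saddle point lie?

The forecaster thought at once of a cycloaddition in which both new bonds are made in the same step. As drawn, C5-C9 forms and O6-C2 forms, and the five reacting atoms close a ring that is fused to the carbocycle in `CC(=O)O[C@@:9]12CCC[C@@H:2]1[O:6][N:1]=[C:5]2C`. The forecaster reasoned that the acetate oxygen should push electron density toward C2. It reasoned that the carbon end of the three-atom partner would therefore go to C2 if electronic bias alone decided. The forecaster judged the drawn orientation to be the less welcome one, and it expected a penalty in the barrier. Starting from what it thought usual for additions of this kind to plain alkenes, the forecaster would add something for the substituted carbon C9 and take something off for the five-membered ring. For the geometry, the forecaster expected the bond to C9 to be made reluctantly and to stay the longer of the two, while the bond from O6 to C2 should be the shorter. On the position of the saddle point, the forecaster pictured both new bonds as roughly midway in their making, and it would call the transition state central.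

Now the calculation. For the names used below, partner A is `C[C:5]#[N+:1][O-:6]`, which bears N1, C5 and O6, and partner B is `CC(=O)O[C:9]1=[CH:2]CCC1`, which bears C2 and C9. According to the computed path, the path runs in one stage, and the saddle point carries a single imaginary frequency of 435i cm-1. Geometry comes before energy. The optimised saddle point has a C5-C9 distance of 2.22 Å at the transition state. On this carbon-carbon contact, the forecast of 2.35 Å for C5-C9 was 0.13 Å too long, which counts as a hit. The other new contact appears with an O6-C2 distance of 2.33 Å. The forecast of 2.15 Å for O6-C2 was 0.18 Å too short. The guess that C5-C9 would stay longer than O6-C2 does not hold: it is the shorter bond at the saddle point.

The next question is what the climb costs. A convention is needed here: what follows is electronic energy at ωB97M-V/def2-TZVP on geometries from B3LYP-D3(BJ)/def2-SVP in the gas phase wherever nothing else is named, with each barrier counted from the complex of the two partners. Splitting the saddle point into its two deformed molecules yields an electronic distortion energy of partner A of 19.1 kcal/mol at B3LYP-D3(BJ)/def2-SVP in the gas phase and an electronic distortion energy of partner B of 7.7 kcal/mol at B3LYP-D3(BJ)/def2-SVP in the gas phase. Against these stands an electronic interaction energy of -15.8 kcal/mol between the two distorted partners at the transition state at B3LYP-D3(BJ)/def2-SVP in the gas phase. The climb itself comes out as a 19.6 kcal/mol barrier in electronic energy above the complex of the two partners at ωB97M-V/def2-TZVP//B3LYP-D3(BJ)/def2-SVP in the gas phase. As to its height, the blind forecast of 14.0 kcal/mol for the barrier in electronic energy above the complex of the two partners at ωB97M-V/def2-TZVP//B3LYP-D3(BJ)/def2-SVP in the gas phase was 5.6 kcal/mol too low. Beyond the saddle point the ring closes with a reaction energy of -48.0 kcal/mol in electronic energy between the minima at the two ends of the path at ωB97M-V/def2-TZVP//B3LYP-D3(BJ)/def2-SVP in the gas phase.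

How far have the bonds come at the saddle point? One definition is required: by bond order is meant the Wiberg bond order in the IAO basis, by charge the IAO charge, at B3LYP-D3(BJ)/def2-SVP. In these terms C5-C9 stands at 29% of its change in bond order at the transition state, and O6-C2 stands at 24% of its change in bond order. For the pair, the two forming bonds have made 26% of their change in bond order on average. Concerning the place of the saddle point on the path, the blind forecast that the transition state would be central does not hold: the transition state is early.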